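`CN(C)[c:3]1ccc[c:5]([O:4][CH2:7][CH:9]=[CH2:8])[cH:6]1`

Two bonds carry this step: C6-C8 forms and O4-C7 breaks. The starting material is the allyl aryl ether `C=CCOc1cccc(N(C)C)c1`, drawn with labels as `CN(C)[c:3]1ccc[c:5]([O:4][CH2:7][CH:9]=[CH2:8])[cH:6]1`. O4 sits on ring carbon C5, and the allyl chain runs from O4 through C7 and C9 to the terminal carbon C8. C6 is the ring carbon between C5 and C3, and C3 bears the dimethylamino group. As the allyl group moves from oxygen to carbon, C5-O4 rises to a double bond and C7-C9 rises to a double bond. In the same step C9-C8 drops to a single bond. The product is the cyclohexadienone `[CH2:7]=[CH:9][CH2:8][C@@H:6]1[C:5](=[O:4])C=CC=[C:3]1N(C)C`, in which C6 has become a carbon with four single bonds and still holds its hydrogen. At the transition state O4, C5, C6, C8, C9 and C7 form a six-membered ring in a chair shape, and C3 stands outside that ring.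

How high is the climb to that chair? And how far does the answer depend on which kind of energy is quoted for one and the same saddle point?

A convention is needed before any number: what follows is electronic energy at ωB97M-V/def2-TZVP on geometries from B3LYP-D3(BJ)/def2-SVP in the gas phase wherever nothing else is named, with each barrier counted from the reactant at its lowest located minimum. For the allyl shift the calculation finds a barrier of 37.7 kcal/mol in electronic energy above the reactant at its lowest located minimum at ωB97M-V/def2-TZVP//B3LYP-D3(BJ)/def2-SVP in the gas phase.

What does the vibrational bookkeeping do to it? Taking the corrections one at a time, going from electronic energy to electronic energy with zero-point energy at B3LYP-D3(BJ)/def2-SVP in the gas phase lowers the barrier, counted from the reactant at its lowest located minimum, by 1.1 kcal/mol. The saddle point then shows a barrier of 36.6 kcal/mol in electronic energy with zero-point energy above the reactant at its lowest located minimum at ωB97M-V/def2-TZVP//B3LYP-D3(BJ)/def2-SVP in the gas phase. For the thermal step, going from electronic energy to enthalpy at B3LYP-D3(BJ)/def2-SVP in the gas phase lowers the barrier, counted from the reactant at its lowest located minimum, by 1.6 kcal/mol, and the computed value is a barrier of 36.1 kcal/mol in enthalpy above the reactant at its lowest located minimum at ωB97M-V/def2-TZVP//B3LYP-D3(BJ)/def2-SVP in the gas phase.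

Next comes the free energy. Here going from electronic energy to free energy (harmonic, 1 atm) at B3LYP-D3(BJ)/def2-SVP in the gas phase moves the barrier, counted from the reactant at its lowest located minimum, by 0.4 kcal/mol, which counts as about the same, and the result is a barrier of 38.1 kcal/mol in free energy (harmonic, 1 atm) above the reactant at its lowest located minimum at ωB97M-V/def2-TZVP//B3LYP-D3(BJ)/def2-SVP in the gas phase. What happens when the soft vibrations are handled the other way? With that treatment the same saddle point has a barrier of 37.3 kcal/mol in free energy (low modes after Grimme, 1 atm) above the reactant at its lowest located minimum at ωB97M-V/def2-TZVP//B3LYP-D3(BJ)/def2-SVP in the gas phase.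

One choice is left. The standard state of a free energy for dissolved species is a fixed reference concentration of each species, in place of the fixed reference pressure used for a gas. Quoted on that concentration basis with the harmonic treatment, the step has a barrier of 38.1 kcal/mol in free energy (harmonic, 1 M) above the reactant at its lowest located minimum at ωB97M-V/def2-TZVP//B3LYP-D3(BJ)/def2-SVP in the gas phase.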